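What sits on the atoms that change in `O=[C:5]1[CH2:6][C:7](c2ccccc2F)=[CH:2][CH2:4][O:1]1>>O=[C:5]=[O:1].Fc1ccccc1[C:7](=[CH2:6])[CH:2]=[CH2:4]`? C5 is the carbonyl carbon of an ester group: it bears an unlabelled oxygen by a double bond and is tied to the ring oxygen O1 and to the methylene C6. O1 is bonded to a second methylene, C4. C6 stands between C5 and C7, and C4 stands between O1 and C2. C7 carries a phenyl group with a fluorine on the carbon next to the point of attachment, and C2 carries a single hydrogen. C7 and C2 are joined by the one carbon-carbon double bond of the ring.

How large is that ring? Counting from O1 through C5, C6, C7 and C2 to C4 and back to O1 gives a six-membered ring, with the ester linkage on one side and the double bond on the other.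

Which bonds have to go? The right side of the reaction holds two molecules: carbon dioxide, `O=[C:5]=[O:1]`, and the diene `[CH2:4]=[CH:2][C:7](=[CH2:6])c1ccccc1F`. Carbon dioxide contains C5, O1 and the unlabelled oxygen, so C6-C5 and C4-O1 break. These two bonds stand at the two ends of O1-C5, and that link leaves the ring with its atoms as carbon dioxide. No pair of unbonded atoms becomes bonded.

What becomes of the four carbons left behind? They stay a chain running C6, C7, C2, C4. C6-C7 rises to a double bond, C2-C4 rises to a double bond, and C7-C2 drops to a single bond. In the diene, C6 and C4 are the two terminal methylenes, the fluorophenyl group stays on C7, and C2 still has its hydrogen. On the other fragment, O1-C5 rises to a double bond, which gives carbon dioxide its two carbon-oxygen double bonds.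

How high is the barrier of this step?

Each number in a solvent rests on single points at the gas-phase geometries, in electronic energy at B3LYP-D3(BJ)/def2-SVP, and is set against the gas phase; the barrier is counted from the minimum at the reactant end of the path; up to 0.5 kcal/mol counts as about the same. For the loss of carbon dioxide from the ring, the calculation finds a barrier of 36.2 kcal/mol in the gas phase. In the conductor-like model acetonitrile lowers the barrier by 2.6 kcal/mol and toluene lowers it by 1.3 kcal/mol. In SMD acetonitrile lowers the barrier by 1.6 kcal/mol and toluene lowers it by 0.5 kcal/mol: the second counts as about the same as in the gas phase. Between the conductor-like model and SMD the barrier differs most for acetonitrile: by 1.0 kcal/mol, SMD's being the higher.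

The charges are IAO charges. The labelled atoms are the ring atoms of the reactant as drawn, O1, C2, C4, C5, C6 and C7, and at them C6-C5 and C4-O1 break, C6-C7, C2-C4 and O1-C5 rise to double bonds, and C7-C2 drops to a single bond. At the transition state the labelled atoms bear 0.29 e more charge, signs aside, than at the reactant end of the path. Of every 100 steps computed alike whose labelled atoms bear over 0.10 e more charge, signs aside, at the transition state, acetonitrile in the conductor-like model lowers the barrier in 73, leaves it about the same in 20 and raises it in 7: this step is one of the 73 with the lower barrier; in SMD acetonitrile lowers this step's barrier.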